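`Cl[c:9]1o[cH:5][cH:1][cH:7]1.COC(=O)[C:8](Br)=[CH2:3]`

Bonds to make: C9-C3 forms and C5-C8 forms. Nothing is marked as breaking. The rest is a reshuffle of the double bonds: C9-C7 drops to a single bond, C1-C5 drops to a single bond, C3-C8 drops to a single bond, and C7-C1 rises to a double bond.

The players are the chlorofuran `Cl[c:9]1o[cH:5][cH:1][cH:7]1` and the bromoacrylate `COC(=O)[C:8](Br)=[CH2:3]`. C9 carries the chlorine and sits next to the ring oxygen; C5 is the other carbon next to that oxygen and carries a hydrogen. In the alkene, C8 carries both the bromine and the ester group, and C3 is the methylene end. So the chlorine-bearing carbon joins the methylene end, and the unsubstituted furan carbon joins the carbon with bromine and ester. The product is `COC(=O)[C@:8]1(Br)[C@@H:5]2O[C@@:9](Cl)([CH:7]=[CH:1]2)[CH2:3]1`, an oxygen-bridged bicycle with the C7-C1 double bond left in it.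

At the saddle point the reacting atoms form a ring of six atoms, and the shape is exo, with the ester carbonyl group s-cis to the C3-C8 double bond.

What I want to pin down for later: how high is the barrier at the level where the geometries were found, and how much does the value depend on which level is put on top of those geometries? The other levels are single points on the structures optimised at the geometry's own level.

Convention for everything below: the level is B3LYP-D3(BJ)/def2-SVP in the gas phase and the energies are given in electronic energy, unless something else is named; a barrier is counted from the separated molecules.

At the geometry's own level the step has a 14.0 kcal/mol barrier in electronic energy above the separated molecules at B3LYP-D3(BJ)/def2-SVP in the gas phase. The matching energy balance is a reaction energy of -14.0 kcal/mol in electronic energy between the separate, relaxed molecules of the two sides at B3LYP-D3(BJ)/def2-SVP in the gas phase.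

Now the other levels, one name after another. The related one comes next and yields a 23.6 kcal/mol barrier in electronic energy above the separated molecules at B3LYP/6-31G(d)//B3LYP-D3(BJ)/def2-SVP in the gas phase. Against the starting value, in electronic energy in the gas phase, the change from B3LYP-D3(BJ)/def2-SVP to B3LYP/6-31G(d)//B3LYP-D3(BJ)/def2-SVP raises the barrier, counted from the separated molecules, by 9.6 kcal/mol. Its balance is a reaction energy of -6.3 kcal/mol in electronic energy between the separate, relaxed molecules of the two sides at B3LYP/6-31G(d)//B3LYP-D3(BJ)/def2-SVP in the gas phase.

Then the two levels of the other family. One of them has a 17.5 kcal/mol barrier in electronic energy above the separated molecules at ωB97X-D/def2-SVP//B3LYP-D3(BJ)/def2-SVP in the gas phase. As for the shift, in electronic energy in the gas phase, the change from B3LYP-D3(BJ)/def2-SVP to ωB97X-D/def2-SVP//B3LYP-D3(BJ)/def2-SVP raises the barrier, counted from the separated molecules, by 3.5 kcal/mol. For the two sides I note a reaction energy of -18.3 kcal/mol in electronic energy between the separate, relaxed molecules of the two sides at ωB97X-D/def2-SVP//B3LYP-D3(BJ)/def2-SVP in the gas phase.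

What remains is the level with the triple-zeta basis, where the step shows an 18.4 kcal/mol barrier in electronic energy above the separated molecules at ωB97M-V/def2-TZVP//B3LYP-D3(BJ)/def2-SVP in the gas phase. Here in electronic energy in the gas phase, the change from B3LYP-D3(BJ)/def2-SVP to ωB97M-V/def2-TZVP//B3LYP-D3(BJ)/def2-SVP raises the barrier, counted from the separated molecules, by 4.3 kcal/mol. The energy balance to write beside it is a reaction energy of -18.4 kcal/mol in electronic energy between the separate, relaxed molecules of the two sides at ωB97M-V/def2-TZVP//B3LYP-D3(BJ)/def2-SVP in the gas phase.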